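`C1[CH:2]=[CH:7][CH:8]=[CH:9]1.CC(=O)[C:4]#[C:6]c1ccccc1`

Bonds to make: C2-C4 and C9-C6, with no bond to break outright, in `C1[CH:2]=[CH:7][CH:8]=[CH:9]1.CC(=O)[C:4]#[C:6]c1ccccc1>>CC(=O)[C:4]1=[C:6](c2ccccc2)[C@@H:9]2C[C@H:2]1[CH:7]=[CH:8]2`. As drawn, from left to right, this step is a Diels-Alder reaction with an alkyne as the dienophile. Turning an acyl group about its bond to the alkyne carbon can give more than one saddle point, and only one of them is given here, so its barrier is not shown to be the lowest; in a check of twelve reactions of ester and ketone alkynes (b3lyp-d3bj with def2-svp, three starts each, one group turned) two or three were found, the next about as high as the lowest on ten.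

The diene `[CH:7]1=[CH:2]C[CH:9]=[CH:8]1` is cyclopentadiene: a five-membered carbon ring of one methylene carbon and four alkene carbons. Going round from the methylene carbon, the ring reads C2, C7, C8, C9 and back again. C2-C7 and C8-C9 are the two double bonds, and C7-C8 is the single bond between them. C2 and C9 are the ends of the diene; each carries one hydrogen and is bonded to the methylene carbon.

The alkyne `CC(=O)[C:4]#[C:6]c1ccccc1` has a different group at each end. C4 carries an acetyl group, and C6 carries an unsubstituted phenyl ring. C4-C6 is the triple bond, and neither of its carbons has a hydrogen.

C2 bonds to C4, the acetyl-bearing carbon, and C9 bonds to C6, the phenyl-bearing carbon. In the diene, C2-C7 drops to a single bond, C8-C9 drops to a single bond, and C7-C8 rises to a double bond. C4-C6 drops to a double bond.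

New in the product `CC(=O)[C:4]1=[C:6](c2ccccc2)[C@H:9]2[CH:8]=[CH:7][C@@H:2]1C2` is a six-membered carbon ring, made of C2, C7, C8, C9, C6 and C4, with the methylene carbon as a one-atom bridge between C2 and C9. C2 and C9 are now bridgehead carbons, each with one hydrogen.

The geometries come from B3LYP-D3(BJ)/def2-SVP; the barriers, electronic energies in the gas phase, count from the separated molecules. From B3LYP/def2-SVP to B3LYP-D3(BJ)/def2-SVP this step's barrier goes from 23.1 kcal/mol to 12.1 kcal/mol: by -11.0 kcal/mol. Computed alike, 377 steps of its class show a median move of -9.7 kcal/mol; eight of ten moves range from -11.3 kcal/mol to -8.0 kcal/mol: this step lies inside that span. For a next step computed alike expect the barrier at B3LYP-D3(BJ)/def2-SVP within 1.7 kcal/mol of its barrier at B3LYP/def2-SVP plus the class's median: the sum lay that near in eight of ten or more of the steps counted. By themselves this step's two barriers differ by 11.0 kcal/mol; with the median added the sum reads 13.4 kcal/mol and misses by 1.3 kcal/mol: within the allowance. This step does not belong to the 377 steps counted.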